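Notes to self on `C[BH-:3](C)[N+:8](c1ccc(Cl)cc1)=[CH2:2]>>C[B:3](C)[N:8](c1ccc(Cl)cc1)[CH3:2]`. Boron B3 carries two methyl groups and H3, and its fourth bond goes to N8. Nitrogen N8 carries a para-chlorophenyl ring and is drawn double-bonded to C2, a methylene end with two hydrogens of its own. As drawn, from left to right, this step is a hydride shift from boron to carbon in the Lewis adduct of a borane and an imine. The step starts from the Lewis adduct of the borane and the imine, and the B-N bond stays; the saddle point and the path are computed here for that adduct alone, in the gas phase. The reactant has a formal minus charge on B3 and a formal plus charge on N8, and the chlorine stands para to the ring carbon bonded to N8. B3-H3 breaks, and H3 passes from B3 to C2. H3-C2 is the new bond. C2-N8 drops to a single bond. In the product, C2 is a methyl group on N8, made up of H3 and the two hydrogens that C2 already had. B3 has three bonds in the product and carries no hydrogen. N8 also has three bonds, all drawn single. Neither B3 nor N8 bears a formal charge in the product.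

Every barrier here is an electronic energy at B3LYP-D3(BJ)/def2-SVP; the structures are the gas-phase ones throughout, and a solvent model is laid on them in single-point calculations; as its zero a barrier has the reactant at its lowest located minimum. In the gas phase this step's barrier is 24.9 kcal/mol; in a conductor-like polarizable continuum model of acetonitrile it is 26.9 kcal/mol, and the shift is +2.0 kcal/mol. With 108 steps of this class counted, the shift of the barrier has +2.7 kcal/mol as its median and +1.9 kcal/mol to +3.3 kcal/mol as the span of eight in ten; this step belongs to those counted and lies within that span. With a further step of the class in view, the class's rule gives that step's barrier in the conductor-like model of acetonitrile as the one in the gas phase plus 2.7 kcal/mol; the margin on that is 0.8 kcal/mol, the span's greatest distance from the median; the margin tells how well the one medium's barrier can stand in for the other's, nothing on the continuum model's accuracy. For the step at hand, 24.9 kcal/mol plus 2.7 kcal/mol gives 27.6 kcal/mol, and the calculation in the conductor-like model of acetonitrile has 26.9 kcal/mol; the gap, 0.7 kcal/mol, lies inside the margin; had nothing been added, 2.0 kcal/mol would lie between the two.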